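`C=[C:3]1[O:2][C:1](=O)[C@:6]1(C)C(=O)N(C)C`

C3 of the lactone bears an exocyclic methylene group, C1 bears a carbonyl oxygen, and C6 bears a methyl group and a dimethylamide group, joined through the amide carbonyl carbon. C6 is the one stereocentre of the molecule as drawn. These three carbons and O2 make up a four-membered ring, in which O2 links C3 to C1 and C3 is bonded directly to C6. The reaction as drawn is `C=[C:3]1[O:2][C:1](=O)[C@:6]1(C)C(=O)N(C)C>>C=[C:3]=[O:2].CN(C)C(=O)[C:6](C)=[C:1]=O`. As drawn, from left to right, this step is a [2+2] cycloreversion of a 4-alkylidene beta-lactone to two ketenes. Two bonds of the ring break: C6-C3 and C1-O2. Of the other two ring bonds, C6-C1 rises to a double bond and O2-C3 rises to a double bond. One product is ketene itself, `C=[C:3]=[O:2]`, in which C3 stands between the methylene carbon and O2, doubly bonded to each. The other product is `C[C:6](=[C:1]=O)C(=O)N(C)C`, a ketene in which C1 stands between C6 and its oxygen, doubly bonded to each, and C6 is a stereocentre no longer. Barriers are told in electronic energy, at B3LYP-D3(BJ)/def2-SVP; the zero of every barrier is the reactant at its lowest located minimum; the structures are the gas-phase ones throughout, and a solvent model is laid on them in single-point calculations. This step has a barrier of 48.3 kcal/mol in the gas phase and one of 46.6 kcal/mol in a conductor-like polarizable continuum model of toluene: a change of -1.7 kcal/mol. Among the steps counted for the class, 55 in all, the shift of the barrier has -2.5 kcal/mol as its median and -3.6 kcal/mol to -1.5 kcal/mol as the span of eight in ten; this step, itself counted, lies within that span. If a further step of this class is in question, take 2.5 kcal/mol off the value in the gas phase, and the result estimates that step's barrier in the conductor-like model of toluene; the margin on that is 1.1 kcal/mol (so far does the span reach from its median); the margin takes up the spread of the shift: how near a continuum model comes to a real solvent is another matter. With this step's own numbers the rule reads 48.3 kcal/mol less 2.5 kcal/mol, or 45.8 kcal/mol; the barrier computed in the conductor-like model of toluene is 46.6 kcal/mol; the two lie 0.8 kcal/mol apart, inside the margin; without the 2.5 kcal/mol of the rule the gap is 1.7 kcal/mol.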